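`CC[C@@]1(C)C[C@@H:5]2[CH:1]=[N:4][C@@:6]1(C)[N:9]=[N:7]2`

C6-N9 breaks and N7-C5 breaks, and those are the two bonds to account for; nothing new forms between atoms that were apart. The other four changes are changes of order: N9-N7 rises to a triple bond, C6-N4 rises to a double bond, C5-C1 rises to a double bond, and C1-N4 drops to a single bond. Whole reaction, for reference: `CC[C@@]1(C)C[C@@H:5]2[CH:1]=[N:4][C@@:6]1(C)[N:9]=[N:7]2>>CC[C@@]1(C)C[CH:5]=[CH:1][N:4]=[C:6]1C.[N:7]#[N:9]`.

The reactant is `CC[C@@]1(C)C[C@@H:5]2[CH:1]=[N:4][C@@:6]1(C)[N:9]=[N:7]2`. It is a bicycle with two bridgeheads, C5 and C6, joined by three bridges of two atoms each. One bridge is N9 and N7, drawn with a double bond between them. The second is C1 and N4, also drawn double. The third is all carbon: a quaternary carbon bound to C6 and a methylene bound to C5. Every ring in the drawing is six-membered.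

Substituents next. C6 carries a methyl group, C5 and C1 carry one hydrogen each, and N4 carries nothing. The quaternary carbon beside C6 carries a methyl group and an ethyl group.

Two products come out. N7 and N9 leave as dinitrogen, `N#N`. The other product, `CC[C@@]1(C)C[CH:5]=[CH:1][N:4]=[C:6]1C`, is a six-membered ring with one nitrogen. Going round it: N4, C6, the quaternary carbon, the methylene, C5, C1, and back to N4. The methyl group stays on C6, now the imine carbon. The methyl and ethyl groups stay together on the quaternary carbon, still beside C6. The methylene stays beside C5, and C5 and C1 keep their hydrogens as the two alkene carbons. The reactant has three stereocentres as drawn: C5, C6 and the quaternary carbon. The quaternary carbon is the one left in the ring product.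

For this reaction's class there is a card, counted over 40 reactions that we computed ourselves; as drawn, each is a retro-Diels-Alder loss of dinitrogen from the bicyclic adduct of an azine and an alkene, and each has a path that joins its two ends; all of them start from the adduct of a 1,2,4-triazine and a 1,1-disubstituted alkene. Energies are electronic energies at ωB97M-V/def2-TZVP//B3LYP-D3(BJ)/def2-SVP in the gas phase; a barrier counts from the minimum at the reactant end of the path. The card's median barrier is 10.2 kcal/mol, and eight of ten of its barriers lie between 9.3 kcal/mol and 11.2 kcal/mol. Tried on its own members, each left out in turn, the median of the others misses the calculated barrier by 0.7 kcal/mol on the mean; 100% of these estimates lie within two kcal/mol. The card's estimate for this reaction, made without it, comes to 10.3 kcal/mol. Computed for this reaction itself, the barrier is 10.1 kcal/mol. This barrier lies inside the span in which eight of ten of the card's barriers lie. The estimate is 0.2 kcal/mol too high; this miss is smaller than the card's mean error, 0.7 kcal/mol. At the saddle point, C6-N9: between 1.80 Å and 1.87 Å in eight of ten of the card's reactions, 1.82 Å by the card's estimate, 1.81 Å in the calculation; N7-C5: between 1.77 Å and 1.84 Å in eight of ten of the card's reactions, 1.82 Å by the card's estimate, 1.83 Å in the calculation. By how far its bonds have changed, this is an early transition state.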